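Which groups sit on or next to the reacting atoms? In the drawing, `FC(F)(F)[N:9]=[C:3]=[N:7]C(F)(F)F.[O:5]=[CH:10][OH:2]>>FC(F)(F)[NH:9]/[C:3](=[N:7]/C(F)(F)F)[O:5][CH:10]=[O:2]`, one trifluoromethyl group stands on N9 and another on N7, and C3 between them is bound to these two nitrogens alone.

As drawn, from left to right, this step is an addition of a carboxylic acid to a carbodiimide over a ring of six, giving the O-acylisourea.

What are the two molecules? One reactant is the carbodiimide: C3 has a double bond to N9 and a double bond to N7, and neither nitrogen carries a hydrogen. The other is formic acid: C10 has one hydrogen, a double bond to O5 and a single bond to O2, and O2 carries H2.

Which bonds are made and which are lost? The C3-O5 bond forms, joining the carbonyl oxygen of the acid to the central carbon of the carbodiimide. H2 passes from O2 to N9: the O2-H2 bond breaks and the N9-H2 bond forms.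

What happens to the bonds next to these? N9-C3 drops to a single bond. O5-C10 drops to a single bond, and C10-O2 rises to a double bond. O5 ends as the bridge between C3 and C10, and O2 ends as the carbonyl oxygen.

What stands on C3 in the product? It carries three heteroatoms, O5, N9 and N7, and N9 carries the former H2 beside its trifluoromethyl group.

Every barrier here is an electronic energy at B3LYP-D3(BJ)/def2-SVP; a solvent model enters by single points alone, on the geometries optimised in the gas phase; barriers are heights above the separated molecules. From the gas phase to a conductor-like polarizable continuum model of acetonitrile this step's barrier goes from 2.6 kcal/mol to 4.6 kcal/mol: the change of medium shifts the barrier by +2.0 kcal/mol. In the class as counted, 53 steps, the median of the shifts is +4.2 kcal/mol, and +2.9 kcal/mol to +4.7 kcal/mol is the span of eight in ten; this step is not one of the counted; it lies below that span. With a further step of the class in view, the estimate of the barrier in the conductor-like model of acetonitrile is the value in the gas phase plus 4.2 kcal/mol; the margin on that is 1.3 kcal/mol (so far does the span reach from its median); the margin is as wide as the shift scatters in the class and says nothing of a model's accuracy. On the present step 2.6 kcal/mol plus 4.2 kcal/mol comes out at 6.8 kcal/mol, beside 4.6 kcal/mol computed in the conductor-like model of acetonitrile, so that 2.2 kcal/mol lies between the two, outside the margin; had nothing been added, only 2.0 kcal/mol would lie between the two: this step is served better without the rule.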